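What is the barrier of the step `CO[B:8](OC)[CH2:4][CH:3]=[CH2:6].FC(F)[CH:5]=[O:1]>>CO[B:8](OC)[O:1][C@H:5](C(F)F)[CH2:6][CH:3]=[CH2:4]`, and where does it stand among steps of its class?

Boron B8 bears two methoxy groups and the methylene carbon C4 of an allyl chain, and C4 sits next to C3, the inner carbon of the double bond whose outer end is the methylene carbon C6. In the aldehyde, the carbonyl carbon C5 bears a hydrogen and a difluoromethyl group, and O1 is its oxygen.

The step drawn here, read from left to right, is an allylboration of an aldehyde.

Two bonds form: C6-C5 joins the outer end of the allyl chain to the carbonyl carbon, and B8-O1 joins boron to the carbonyl oxygen. C4-B8 breaks. C6-C3 drops to a single bond, C3-C4 rises to a double bond, and O1-C5 drops to a single bond. At the saddle point the reacting atoms form a ring of six atoms, a boat. In the product B8 bears three oxygens, and C5, now a stereocentre, bears O1, C6, a hydrogen and the difluoromethyl group, while C4 is the methylene end of the new double bond.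

Electronic energies in the gas phase, barriers from the separated molecules; both levels on geometries from B3LYP-D3(BJ)/def2-SVP. The barrier of this step: 7.4 kcal/mol at M06-2X/def2-TZVP; 9.0 kcal/mol at ωB97M-V/def2-TZVP; the move, +1.6 kcal/mol. Of its class 56 steps are computed alike: for them that move has a median of +2.1 kcal/mol, and eight of ten lie between +1.6 kcal/mol and +2.6 kcal/mol: this step lies at the lower edge of that span. For a next step computed alike expect the barrier at ωB97M-V/def2-TZVP within 0.5 kcal/mol of its barrier at M06-2X/def2-TZVP plus the class's median: it held in eight of ten or more of these steps. With nothing added this step's barriers at M06-2X/def2-TZVP and at ωB97M-V/def2-TZVP lie 1.6 kcal/mol apart; adding the median gives 9.5 kcal/mol and leaves 0.5 kcal/mol: within the allowance. This step belongs to the 56 steps counted.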